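The forecaster saw the structures, the bonds that change and what was asked, and it saw no number of the calculation. The reaction as drawn is `c1[c:7](ccc2c1[n+]([O-])c(C#N)c([n+]2[O-])-c1ccccc1)[Cl:3].c1ccc[n-:2]1>>c1(-c2[n+]([O-])c3cc[c:7](-[n:2]4cccc4)cc3[n+]([O-])c2C#N)ccccc1.[Cl-:3]`. In this drawing C7-N2 forms and C7-Cl3 breaks. As drawn, the step is an attack by an anionic nucleophile on a halogen-bearing aromatic carbon.

The substrate, `[n+]1(c2cc(ccc2[n+](c(c1C#N)-c1ccccc1)[O-])Cl)[O-]`, is built of two fused six-membered rings. One ring holds two nitrogens, each with a formal positive charge and each bearing an oxygen with a formal negative charge, and its carbons carry a cyano group and a phenyl group. The other ring bears the chlorine. The pyrrolide, `[n-]1cccc1`, is a five-membered ring with a formal negative charge on its nitrogen.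

The forecaster mistakenly reasoned that negative charge arriving at C7 would flow through the ring into the oxidised nitrogens and on to the cyano group, though resonance carries that charge to only one of those nitrogens and not to the cyano group. It judged the substrate to be highly activated. It thought the pyrrolide a weakly basic anion with its charge shared across the ring, and it expected an attack less forceful than that of a localised anion. The forecaster argued that ion-dipole attraction should stabilise the partners, and it reasoned that this attraction would add to the barrier. It expected chloride to be a good leaving group. From these points the forecaster inferred a value for the barrier. The forecaster reasoned that a weak nucleophile would need a close approach of N2 to C7 for charge to transfer. It expected C7-Cl3 to stretch moderately beyond its normal length as C7 puckered and chloride began to depart.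

Now the calculation. Coordinates and energies were obtained with OrbMol v2, a neural network potential. Numbers mean gas-phase electronic energy, counted from the two partners' complex. The step has a 10.2 kcal/mol barrier. The blind forecast of 12.0 kcal/mol for the barrier was 1.8 kcal/mol too high. For the whole step the calculation arrives at a reaction energy that comes to -39.1 kcal/mol from one end of the path to the other, the products staying together as one complex. The barrier is counted from a single conformer and arrangement of the partners, and a lower one is not ruled out.

The saddle point comes next. GFN2-xTB yielded both the charges and the Wiberg bond orders. The two changing bonds appear as C7-N2 with a bond order of 0.31 at the saddle, beside C7-Cl3 with a bond order of 0.95.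

On the nitrogen side the computed structure has a C7-N2 separation of 2.12 Å at the saddle. The forecast of 1.95 Å for C7-N2 ended up 0.17 Å too short. The same pair of atoms then shows C7-N2 of length 1.40 Å at the end of the path. For the chlorine the computation finds C7-Cl3 measuring 1.73 Å at the reactant end, next to a C7-Cl3 distance of 1.75 Å in the transition structure. The guess of 1.95 Å for C7-Cl3 came out 0.20 Å too long. The potential imitates ωB97M-V with def2-TZVPD. The energy of the saddle point was lowered by three tenths of a kcal/mol, to agree with DFT on similar steps.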